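Question: in the step `C[Si](C)(C)C[n:2]1[n:8][c:1](C)[o:4][c:6]1=O>>C[Si](C)(C)C[N-:2][N+:8]#[C:1]C.O=[C:6]=[O:4]`, which bonds of the ring are gone on the product side, which are new, and what is each molecule on the two sides?

A trimethylsilylmethyl group sits on N2 of `C[Si](C)(C)C[n:2]1[n:8][c:1](C)[o:4][c:6]1=O`, a methyl group sits on C1, and C6 carries an exocyclic carbonyl oxygen. The step drawn here, read from left to right, is a loss of carbon dioxide from a 1,3,4-oxadiazol-2(3H)-one to a nitrile imine.

The reactant is a five-membered ring with two neighbouring nitrogens, one ring oxygen and two ring carbons. N2 is bonded to N8 and C6, N8 is joined to C1 by a double bond as drawn, and O4 bridges C1 and C6.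

The product side holds two separate molecules. The nitrile imine `C[Si](C)(C)C[N-:2][N+:8]#[C:1]C` is an open chain that runs from the methyl group through C1, N8 and N2 to the trimethylsilylmethyl group. Its C1-N8 bond is drawn triple, N8 carries a formal positive charge and N2 a formal negative charge. Carbon dioxide `O=[C:6]=[O:4]` has C6 between O4 and the carbonyl oxygen, and C6-O4 rises to a double bond. C1-O4 breaks, and N2-C6 breaks. No bond on the product side joins two atoms that were unbonded in the reactant.

Each reaction energy is taken between the separate, relaxed molecules of the two sides; the comparison is of electronic energies in the gas phase; both levels are run on one set of geometries, from B3LYP-D3(BJ)/def2-SVP. For this step the calculation gives a reaction energy of 52.3 kcal/mol at M06-2X/def2-TZVP and of 54.5 kcal/mol at ωB97M-V/def2-TZVP: the reaction energy shifts by +2.2 kcal/mol. Over 111 counted steps of this class, the shift has a median of +2.5 kcal/mol, eight of ten from +1.6 kcal/mol to +3.8 kcal/mol; this step, one of those counted, lies inside that span. On a further step of the class, add 2.5 kcal/mol to its reaction energy at M06-2X/def2-TZVP to estimate the one at ωB97M-V/def2-TZVP, with a margin of 1.3 kcal/mol, as far as that span reaches from the median; the margin tells how well the one level can stand in for the other in this class, not how accurate either is. Applied to this step, the rule turns 52.3 kcal/mol into 54.8 kcal/mol (plus 2.5 kcal/mol), where ωB97M-V/def2-TZVP gives 54.5 kcal/mol; 0.3 kcal/mol apart, inside the margin.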